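Note to self, start with what sits on the reacting atoms in the drawing: `C/C(CC#N)=[C:5]1/[CH2:1][C:6](=O)[O:2]1>>CC(CC#N)=[C:5]=[CH2:1].O=[C:6]=[O:2]`. As drawn, from left to right, this step is a loss of carbon dioxide from a 4-alkylidene beta-lactone to an allene. The reactant has a ring of four members: C5, C1, C6 and O2. C1 is a methylene carbon with two hydrogens, set between C5 and C6. C6 is the carbonyl carbon of the lactone, bonded to O2 in the ring and to a carbonyl oxygen outside it. C5 bears no hydrogen: it is bonded to C1 and O2 in the ring and joined by a double bond to an alkene carbon outside the ring. That alkene carbon carries a methyl group and a cyanomethyl group. Two bonds break, C1-C6 and O2-C5, and the ring comes apart into two molecules. C1-C5 rises to a double bond: C5 now bears double bonds on both sides, to C1 and to the alkene carbon, and C1 is a methylene end of the allene. C6-O2 rises to a double bond, and C6 bears double bonds to both oxygens of carbon dioxide. Electronic energies in the gas phase, barriers from the reactant at its lowest located minimum; both levels on geometries from B3LYP-D3(BJ)/def2-SVP. -0.4 kcal/mol: by so much this step's barrier moves from B3LYP/def2-SVP, 49.4 kcal/mol, to B3LYP-D3(BJ)/def2-SVP, 49.0 kcal/mol. Among the 60 steps of its class computed alike the median move is -0.8 kcal/mol; between -1.4 kcal/mol and -0.4 kcal/mol lie eight of ten: this step lies at the upper edge of that span. What carries over to a next step computed alike is the barrier at B3LYP/def2-SVP plus the class's median, with an allowance of 0.6 kcal/mol, as an estimate of the barrier at B3LYP-D3(BJ)/def2-SVP: it held in eight of ten or more of these steps. Taken as it is, this step's barrier at B3LYP/def2-SVP misses the one at B3LYP-D3(BJ)/def2-SVP by 0.4 kcal/mol; with the median added it reads 48.6 kcal/mol and misses by 0.4 kcal/mol: within the allowance. This step is one of the 60 steps counted.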